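What happens to the atoms of this ether when it rearranges, and what stands on each side of the step?

Start with what the drawing puts on and next to the reacting atoms: `CCC(=O)[C@@H:9]([O:7][CH:4]=[CH2:2])[CH:6]=[CH2:5]>>CCC(=O)/[CH:9]=[CH:6]\[CH2:5][CH2:2][CH:4]=[O:7]`. The step drawn here, read from left to right, is a Claisen-type [3,3]-sigmatropic rearrangement of an allyl vinyl or allyl aryl ether, sulfide or amine.

On the left stands an open-chain ether. Its oxygen, O7, carries a vinyl group made of C4 and the methylene end C2. On its other side O7 is bonded to C9, a stereocentre as drawn, which carries one hydrogen, a second vinyl group made of C6 and the methylene end C5, and the carbonyl carbon of a propanoyl group. Among the reacting atoms, C9 alone bears a substituent other than hydrogen. On the right stands an open chain with two carbonyl groups: an aldehyde at one end, with C4 as its carbon and O7 as its oxygen, and the ketone at the other. The new bond is C2-C5, which joins the two methylene ends, and the bond that is gone is O7-C9. C4-O7 rises to a double bond, and C2-C4 drops to a single bond. C9-C6 rises to a double bond, and C6-C5 drops to a single bond. The double bond C9-C6 stands next to the ketone carbonyl and is drawn cis, with that carbonyl carbon and C5 on the same side. C9, a stereocentre on the left, is none on the right.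

A reaction energy is the difference between the reactant and the product, each at its lowest located minimum; all energies are electronic energies in the gas phase; only the level of the energy changes: the geometries are those of B3LYP-D3(BJ)/def2-SVP. For this step the calculation gives a reaction energy of -16.9 kcal/mol at M06-2X/def2-TZVP and of -19.1 kcal/mol at ωB97M-V/def2-TZVP; that is a shift of -2.2 kcal/mol. For this class (2,197 counted steps), the shift has its median at -2.6 kcal/mol; -3.4 kcal/mol to -1.4 kcal/mol holds eight of ten; this step, one of those counted, lies inside that span. As to a further step of the class, its reaction energy at M06-2X/def2-TZVP less 2.6 kcal/mol stands for the one at ωB97M-V/def2-TZVP; the margin is 1.2 kcal/mol (how far the span above reaches from its median); such a margin covers the move from one level to the other and says nothing of the error left at the second. Applied to this step, the rule turns -16.9 kcal/mol into -19.5 kcal/mol (less 2.6 kcal/mol); the value computed at ωB97M-V/def2-TZVP is -19.1 kcal/mol, a gap of 0.4 kcal/mol, inside the margin.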